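Read the structures before anything else: `COC1=CC(=O)O[C@@H]2[C@H]1[C@H]([OH:1])CO[C@H]2O.Cn1cc[n+:3]([C:6](C)=O)c1.CC(C)C(=O)[O-:5]>>COC1=CC(=O)O[C@@H]2[C@H]1[C@H]([O:1][C:6](C)=O)CO[C@H]2O.CC(C)C(=O)[OH:5].Cn1cc[n:3]c1`. O1 is the hydroxyl oxygen of the substrate. It carries H1, and its carbon stands between a methylene group and a ring-fusion carbon. C6 is the carbonyl carbon of the acetyl methylimidazolium: it bears a methyl group and a carbonyl oxygen, and it is bonded to N3, the ring nitrogen with the plus sign as drawn. O5 is the isobutyrate oxygen with the minus sign as drawn. Comparing the two sides, O1-C6 forms and H1-O5 forms, while C6-N3 breaks and O1-H1 breaks. The drawing shows an acyl transfer from an acyl imidazolium ion to an alcohol, with a carboxylate taking the proton.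

None of this describes the saddle point, and a drawing of the two sides cannot be made to do so. What has to be known there? For the changes in bonding, the bond orders are Wiberg values, taken from GFN2-xTB. How close has O1 come to C6? Is C6 tied more closely to O1 or to N3? How much has C6-N3 stretched? Where does H1 stand between O1 and O5?

A length means little without a reference, so the references come in here. The reactant supplies them for the bonds that break, with C6-N3 of length 1.47 Å at the reactant end and an O1-H1 distance of 1.00 Å at the reactant end of the path. The product supplies them for the bonds that form, with an O1-C6 distance of 1.36 Å in the path's last minimum and an H1-O5 distance of 0.98 Å at the path's end. Against these, the saddle point shows O1-C6 of length 1.96 Å and H1-O5 at 1.20 Å and C6-N3 at 1.52 Å and O1-H1 at 1.21 Å at the transition state.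

Distances leave the bonding itself open. What do the bond orders say? The bonds that form carry O1-C6 with a bond order of 0.33 and H1-O5 with a bond order of 0.44. The bonds that break carry C6-N3 with a bond order of 0.82 and O1-H1 with a bond order of 0.39.

Structure is one matter and cost another, and the cost needs its own terms. For the energies, gas-phase electronic energy is meant, measured from the reactant-side minimum; in that minimum the molecules lie together as one complex. A neural network potential named OrbMol v2 supplied both geometries and energies. The potential approximates ωB97M-V/def2-TZVPD. A small network taught on like steps at the potential's target DFT level adjusted the electronic energies and left the geometries unchanged. How high does the barrier lie? The calculation yields a barrier of 8.3 kcal/mol. And where does the step finish in energy? It comes out with a -20.5 kcal/mol reaction energy, between the two end minima, with the products together as one complex. The start is one located arrangement of the partners, in one conformer, which need not be the lowest. Electronic energies hold no zero-point energy, while a hydrogen moves in this step. The path ends with the imidazole off the carbon, and a shallow adduct in between cannot be ruled out at the reference level.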